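Which groups sit on or next to the reacting atoms? The methyl member is drawn as `C[C:3]([CH:4]=[CH2:7])=[CH2:1].N#C[C:8](C#N)=[CH2:6]>>C[C:3]1=[CH:4][CH2:7][C:8](C#N)(C#N)[CH2:6][CH2:1]1`, and the bromo member as `Br[C:3]([CH:4]=[CH2:7])=[CH2:1].N#C[C:8](C#N)=[CH2:6]>>N#C[C:8]1(C#N)[CH2:7][CH:4]=[C:3](Br)[CH2:1][CH2:6]1`. Both take the same partner, `[CH2:6]=[C:8](C#N)C#N`, with two cyano groups on C8 and a bare methylene end at C6. In each reaction C1-C6 and C7-C8 form, and a six-membered ring closes. The one group that varies stands on C3. C3 gains no new bond, and it is bonded directly to C1, which does gain one. C7 stands two bonds from C3, with C4 between them.

What should this change do to the barrier? The forecaster pictured positive character building on C3 and C4 as density moved toward the dicyano partner, though it was probably mistaken about C4, since bonding at C1 would put that character on C3 and C7. It reasoned that a methyl group on C3 would stabilise that character and make the diene a stronger donor. It reasoned that bromine on C3 would pull density away and that this pull would outweigh what its lone pairs would give back. The forecaster expected the methyl member to have the lower barrier, and it guessed a size for the gap.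

Energies are given in electronic energy at ωB97M-V/def2-TZVP//B3LYP-D3(BJ)/def2-SVP in the gas phase and a barrier is counted from the separated molecules, unless something else is named. As for the order of the two barriers, the blind forecast that the methyl member would have the lower barrier holds: the barrier in electronic energy above the separated molecules at ωB97M-V/def2-TZVP//B3LYP-D3(BJ)/def2-SVP in the gas phase for the bromo member, 13.9 kcal/mol, is higher than that for the methyl member, 12.7 kcal/mol. The blind forecast of 2.5 kcal/mol for the gap by which the methyl member would lie below the other, both barriers taken in electronic energy above the separated molecules at ωB97M-V/def2-TZVP//B3LYP-D3(BJ)/def2-SVP in the gas phase, came out 1.3 kcal/mol too large, which counts as a hit. In the calculation, the barrier in electronic energy above the separated molecules at ωB97M-V/def2-TZVP//B3LYP-D3(BJ)/def2-SVP in the gas phase of the bromo member lies 1.2 kcal/mol above that of the methyl member.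

What do the transition states look like around the group? In both members the reacting atoms form a ring of six atoms. The group stands on C3, which is bonded to C1. The bond to ask about now is C1-C6. By bond order is meant the Wiberg bond order in the IAO basis, at B3LYP-D3(BJ)/def2-SVP. The two members are about the same in the C1-C6 distance, the mean share of their change in bond order that the two forming bonds have made and the synchronicity, all at the transition state.

How do the two forming bonds compare with each other? The other forming bond is C7-C8, and its C7 stands two bonds from C3. C7-C8 at the transition state of the bromo member, 2.79 Å, is longer than that bond at the transition state of the methyl member, 2.75 Å. Within each member the two distances stand side by side: C1-C6 at the transition state of the methyl member, 1.99 Å, is shorter than C7-C8, 2.75 Å, and C1-C6 at the transition state of the bromo member, 2.00 Å, is shorter than C7-C8, 2.79 Å. At the transition state of the methyl member, C7-C8 is less advanced than C1-C6, and C1-C6 is further along than C7-C8 at the transition state of the bromo member.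

Where on the path do these saddle points lie? The transition state is early in both members.

Where does the step end? The methyl member closes to `C[C:3]1=[CH:4][CH2:7][C:8](C#N)(C#N)[CH2:6][CH2:1]1` and the bromo member to `N#C[C:8]1(C#N)[CH2:7][CH:4]=[C:3](Br)[CH2:1][CH2:6]1`, each with a ring double bond between C3 and C4. Over the whole step, the reaction energy in electronic energy between the separate, relaxed molecules of the two sides at ωB97M-V/def2-TZVP//B3LYP-D3(BJ)/def2-SVP in the gas phase for the methyl member, -48.8 kcal/mol, and that for the bromo member, -48.0 kcal/mol, are about the same.

One further pair of barriers remains. The barrier in electronic energy above the separated molecules at B3LYP-D3(BJ)/def2-SVP in the gas phase for the methyl member, 5.7 kcal/mol, and that for the bromo member, 6.4 kcal/mol, are about the same.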